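The reaction is `N[CH2:3][C:1](=O)[N:6]=[C:8]=[O:9]>>[O+:9]#[C-:8].N[CH2:3][N:6]=[C:1]=O`. How high is the barrier above the reactant, and how long are C3-N6, N6-C8 and C3-C1 at the transition state? The answer is wanted in the following convention. Bond orders (Wiberg, IAO basis) and IAO charges are ours, at B3LYP-D3(BJ)/def2-SVP on the geometries of the RGD1 data set. The saddle point and the energies are that set's own: electronic energies at B3LYP-D3/TZVP in the gas phase, each side as the set optimised it, each molecule on its own. The set assigned the saddle point to this reaction with a trained classifier, and it reports no path followed from it at a DFT level.

Which bonds change? In the reactant `N[CH2:3][C:1](=O)[N:6]=[C:8]=[O:9]` the methylene carbon C3 is bonded to the carbonyl carbon C1, and C1 is bonded to N6, which carries the C8 and O9 pair. In the products C3 is bonded to N6. So C3-N6 forms, C3-C1 breaks and N6-C8 breaks. C8 and O9 make up the small product `[C-]#[O+]`, and C1 is the middle carbon of `NCN=C=O`.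

What would one guess from the structures alone? The forecaster pictured C3 bridging C1 and N6 in a three-membered arrangement. It reasoned that a bridging alkyl shift should leave C3-C1 much stretched. The forecaster thought that N6-C8 should be stretched to a smaller degree. For the energy, the forecaster argued that breaking two bonds while the cumulated unit reorganises should be costly. It expected the amino group next to C3 to take something off that cost, since its lone pair should stabilise an electron-deficient migrating carbon.

How long are the three bonds at the saddle point? The optimised structure has lengths of 2.35 Å for C3-N6 and 1.68 Å for N6-C8 and 1.98 Å for C3-C1 at the transition state. On the bond to the departing fragment: the forecast of 1.75 Å for N6-C8 came out 0.07 Å too long, which counts as a hit. The forecast of 2.05 Å for C3-C1 came out 0.07 Å too long, which counts as a hit.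

How far has each bond changed there? By bond order, C3-N6 stands at 13% of its change in bond order, while N6-C8 stands at 60% of its change in bond order, and C3-C1 stands at 59% of its change in bond order. At the transition state, C3-N6 is less advanced than C3-C1.

How high is the climb? The calculation finds a 69.7 kcal/mol barrier above the reactant. As for the height, the blind forecast of 58.0 kcal/mol for the barrier came out 11.7 kcal/mol too low.

What of the two sides? The step has a reaction energy that comes to 17.0 kcal/mol. The way back meets a reverse barrier of 52.7 kcal/mol above the separate products.

Answer: a barrier of 69.7 kcal/mol above the reactant at B3LYP-D3/TZVP; C3-N6 at 2.35 Å and N6-C8 at 1.68 Å and C3-C1 at 1.98 Å at the transition state.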